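The answer starts with the bonds, in this step: `Brc1ccc(C[C:1](Cn2ccnn2)=[O:7])cc1.[IrH+:5]1<-2<-3<-4<-5(<-[cH]6[cH]2[cH]5[cH]4[cH-]63)<-[NH2:4]CC[N:6]1S(c1ccc(cc1)C)(=O)=O>>Brc1ccc(C[C@@H:1](Cn2ccnn2)[OH:7])cc1.[Ir+:5]1<-2<-3<-4<-5([N:6](CC[NH:4]1)S(=O)(=O)c1ccc(C)cc1)<-[cH]1[cH]5[cH]2[cH]4[cH-]13`. As the drawing has it, C1-H5 and O7-H4 form, and Ir5-H5 and N4-H4 break. The step is the reduction of a carbonyl group by an iridium hydride and the amine bound beside it. The ligands on Ir5 at the start include cyclopentadienyl and a tosylated ethylenediamine. Both energies and geometries are those of OrbMol v2 (a neural network potential).

Reading the drawing, the carbonyl carbon C1 carries O7, a para-bromobenzyl group and a methylene group bearing a five-membered triazole ring. On the metal side, H5 is the hydride on Ir5 and H4 sits on the amine nitrogen N4. The sulfonamide nitrogen N6 is joined to N4 through an ethane bridge, and with Ir5 these atoms form a five-membered chelate ring. In the final drawing the organic partner is a secondary alcohol, with C1 as a stereocentre, and N4 remains bonded to Ir5 as an amido nitrogen.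

The drawing leaves several questions open. What charge does the whole carry? The whole is neutral, as the charges drawn on the metal and on its ring cancel. Do the partners part along the way? At the start and at the end the two molecules make up a single complex. How far has each hydrogen travelled at the top of the path? At the transition state the hydride lies nearer to carbon than to the metal but still bridges both, and the proton is on the move.

What do the lengths give for the hydride? In the reactant form Ir5-H5 is 1.59 Å, at the saddle point 1.97 Å. C1-H5 is 1.23 Å at the saddle point and 1.10 Å in the product form. The angle Ir5-H5-C1 is 154° at the saddle. And for the proton? In the reactant form N4-H4 is 1.02 Å, at the saddle point 1.10 Å. O7-H4 is 0.98 Å in the product form. The saddle-point length of O7-H4 is left out, as the method fixes it less well. What becomes of the carbonyl group? O7-C1 passes from 1.21 Å in the reactant form to 1.31 Å at the saddle point and to 1.41 Å in the product form. How do the nitrogens on the metal respond? At the saddle point Ir5-N4 stands at 2.11 Å; it is 2.14 Å in the reactant form and 1.98 Å in the product form. In the reactant form Ir5-N6 is 2.09 Å, at the transition state 2.05 Å, in the product form 1.99 Å.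

OrbMol v2 aims to copy ωB97M-V/def2-TZVPD; a small network trained at this level on similar steps corrected its electronic energies. What does the step cost on that footing? The measure is gas-phase electronic energy, from the starting minimum. The path passes through a saddle point 17.6 kcal/mol above the start. The barrier starts from a single arrangement and conformer of the partners, and a lower one is not ruled out. Counted from the start, the final form is 1.0 kcal/mol higher. Zero-point energy is left out of the electronic energies, while a hydrogen moves in this step. Only this step of the cycle was computed.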